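`CC(=O)c1ccc([C@@H:6]2[CH:7]=[CH:3][CH2:9][O:1][S@@:4]2=O)cc1>>CC(=O)c1ccc(/[CH:6]=[CH:7]\[CH:3]=[CH2:9])cc1.O=[S:4]=[O:1]`

`O=[S@@:4]1[O:1][CH2:9][CH:3]=[CH:7][C@@H:6]1c1c(F)c(F)c(F)c(F)c1F>>O=[S:4]=[O:1].Fc1c(F)c(F)c(/[CH:6]=[CH:7]\[CH:3]=[CH2:9])c(F)c1F`

Each of the two reactions drawn here, read from left to right, is a retro-hetero-Diels-Alder loss of sulfur dioxide from a sultine to a diene.

Handedness aside, the aryl group on C6 is the single change between the two starting materials. The 4-acetylphenyl member carries a benzene ring with an acetyl group para to C6; the pentafluorophenyl member carries a benzene ring with fluorine on all five free positions. Everything else in the two molecules is drawn alike, except that the sultine rings are drawn as mirror images, with both S4 and C6 inverted, which makes no difference to the barriers.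

Each molecule is a six-membered sultine. Going round the ring from sulfur, S4 is bonded to O1, O1 to the methylene carbon C9, C9 to C3, C3 by a double bond to C7, C7 to C6, and C6 back to S4. S4 also carries a second oxygen outside the ring, and C6 is the ring carbon that holds the aryl group.

Two bonds break in both members: C6-S4 and C9-O1. No new link between separate atoms appears in the drawing. Inside the carbon chain the double bond shifts: C7-C3 drops to a single bond, while C6-C7 and C3-C9 each rise to a double bond. O1-S4 rises to a double bond as well.

The changed group therefore sits directly on a reacting atom, C6, which is one end of a bond that breaks. No bond inside the aryl ring changes in the drawing.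

The products are sulfur dioxide, made of S4, O1 and the second oxygen, and a diene with the chain C6, C7, C3, C9. The aryl group stays on C6, at one end of that diene, and the C6-C7 double bond is drawn cis.

Both members' barriers are counted from the reactant at its lowest located minimum; the geometries come from the gas phase for both media; gaps of 1.0 kcal/mol or less are left uncalled; electronic energy and the level B3LYP-D3(BJ)/def2-SVP apply to every barrier here. Each member's transition state is the exo one; the endo paths are not compared here.

The 4-acetylphenyl member comes to a barrier of 22.3 kcal/mol in the gas phase, the pentafluorophenyl member to one of 19.2 kcal/mol, a gap of 3.1 kcal/mol with the pentafluorophenyl member as the lower.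

In a conductor-like polarizable continuum model of acetonitrile, the 4-acetylphenyl member has a barrier of 22.2 kcal/mol and the pentafluorophenyl member one of 20.5 kcal/mol; the pentafluorophenyl member's is the lower by 1.7 kcal/mol.

Between the gas phase and the conductor-like model of acetonitrile the two barriers move by -0.1 kcal/mol (the 4-acetylphenyl member) and +1.3 kcal/mol (the pentafluorophenyl member); the gap, the pentafluorophenyl member's barrier less the 4-acetylphenyl member's, goes from -3.1 kcal/mol to -1.7 kcal/mol: a move of 1.4 kcal/mol.

Among 289 counted pairs that 249 reactions of the class form, by size, the median move is 0.5 kcal/mol for a barrier and 0.4 kcal/mol for a gap, and eight gaps of ten move by 0.9 kcal/mol or less; among the 148 pairs with a called gap in the gas phase the order is the same in the conductor-like model of acetonitrile for 124, the other way round for none and too close to call for 24; this pair is one of those counted.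

When a further pair of the class is taken up, the estimate of the gap in the conductor-like model of acetonitrile is the gap in the gas phase, to within 0.9 kcal/mol in eight cases of ten; the barriers themselves move somewhat further: 0.5 kcal/mol in the median against 0.4 kcal/mol, less than twice as far; what is counted is what the change of medium does to a pair's gap, not the error of the continuum model.

Worked on this pair: a move of 1.4 kcal/mol, beyond the allowance of 0.9 kcal/mol; the pentafluorophenyl member has the lower barrier in the gas phase and in the conductor-like model of acetonitrile alike: the order holds.

How often such an estimate holds was counted on some computed cases of the class; for further cases it may hold less often.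

B3LYP-D3(BJ)/def2-SVP puts the gas-phase barriers too low: on the same geometries ωB97M-V/def2-TZVP gives 31.7 kcal/mol for the 4-acetylphenyl member and 29.3 kcal/mol for the pentafluorophenyl member.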